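The step as drawn: `N1[O:4][CH:5]1[CH2:7][OH:1]>>N1[O:4][CH2:7][CH:5]1[OH:1]`. The steps of one class all share one pattern of changing bonds between the same elements; in this step two carbon-oxygen bonds form and two carbon-oxygen bonds break; the members are steps that start from one molecule, taken from two public data sets and computed anew. Of a structure only the changing bonds, and which of them have an atom in common, decide on membership; 9 non-hydrogen atoms is the largest member's size. The bonds to make are C5-O1 and C7-O4, and the bonds to break are C5-O4 and C7-O1. The reactant is an oxaziridine, a three-membered ring of one nitrogen, O4 and C5, with a hydroxymethyl arm on the ring carbon. The ring nitrogen carries one hydrogen and is bonded to both O4 and C5. Besides O4 and the ring nitrogen, C5 bears one hydrogen and C7. Next to C5 and O1, C7 carries two hydrogens. O1 is the oxygen of a hydroxyl group and carries one hydrogen, while O4 carries no hydrogen and has C5 and the ring nitrogen as its neighbours. Each carbon has its oxygen partner exchanged for the other one: C5 gives up O4 for O1, and C7 gives up O1 for O4. At the saddle point C5, C7, O1 and O4 form a ring of four atoms. New in the product is a four-membered ring of the nitrogen, O4, C7 and C5, with the hydroxyl group on C5 beside its one hydrogen, and C7 as a ring methylene between C5 and O4. Both barriers count from the minimum at the reactant end of the path, at B3LYP-D3(BJ)/def2-SVP in the gas phase, with geometries and harmonic frequencies of that level; in this class one molecule passes through the saddle point. Vibrations keep half a quantum each even at absolute zero: the zero-point energy; its change on the way to the saddle point goes into the barrier. With zero-point energy the barrier of this step reads 79.1 kcal/mol, in electronic energy 81.6 kcal/mol: they differ by the correction, -2.5 kcal/mol. 127 steps counted for the class: a median correction of -3.4 kcal/mol, four in five between -4.2 kcal/mol and -2.8 kcal/mol; this step's correction lies over that range. With only the electronic barrier of a further step in hand: take off 3.4 kcal/mol, keep 0.8 kcal/mol as margin; at least four of five counted steps lay inside. Checked on this step itself: 78.2 kcal/mol from the rule, 79.1 kcal/mol from the calculation, a distance of 0.9 kcal/mol, outside the margin.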